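`[cH:5]1[cH:3][n:10][n:11][cH:9][n:4]1.CC(C)(C)/[CH:1]=[CH:7]/[N+](=O)[O-]`

The bonds to be made are C3-C7 and C9-C1, in the reaction as drawn: `[cH:5]1[cH:3][n:10][n:11][cH:9][n:4]1.CC(C)(C)/[CH:1]=[CH:7]/[N+](=O)[O-]>>CC(C)(C)[C@@H:1]1[C@@H:9]2[N:11]=[N:10][C@@H:3]([CH:5]=[N:4]2)[C@H:7]1[N+](=O)[O-]`. The step drawn here, read from left to right, is a Diels-Alder reaction of an azine with an alkene.

Take nothing on trust here, and read the labels one by one. No bond is drawn as breaking outright. The six-membered ring on the left holds three carbons and three nitrogens, and two of those nitrogens are neighbours. Walking round it, the atoms run C5, C3, N10, N11, C9, N4 and back to C5. The other molecule is an alkene, C1 and C7, with a tert-butyl group on C1 and a nitro group on C7. Which carbon of the alkene goes to which carbon of the ring? The drawing settles that much: C7 bonds to C3, and C1 bonds to C9. C3 and C9 stand opposite each other in the ring, so the alkene carbons bridge it. On the right, C3 and C9 each carry four single bonds. C7-C1 drops to a single bond. C3-N10, N11-C9, C5-C3 and C9-N4 each drop to a single bond. N10-N11 rises to a double bond, and C5-N4 rises to a double bond.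

The drawing stops there, and three things stay open. Where does the transition state lie? How high is it? Do C3-C7 and C9-C1 change as a pair, or one after the other?

The level is B3LYP-D3(BJ)/def2-SVP in the gas phase and the energies are given in electronic energy, unless something else is named; a barrier is counted from the complex of the two partners. The charges are IAO charges and the bond orders are of Wiberg's kind, in the IAO basis.

Now the atoms themselves: how far is C3 from C7, and C9 from C1? At 2% of the stretch of the path in which the bonds change the electronic energy at B3LYP-D3(BJ)/def2-SVP in the gas phase is 13.2 kcal/mol above the complex of the two partners, with C3-C7 at 2.66 Å (bond order 0.05), C9-C1 at 2.63 Å (0.06).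

Where, then, does the transition state lie? The transition state comes at 57% of the stretch of the path in which the bonds change. And how high is it? The calculation gives a 27.9 kcal/mol barrier in electronic energy above the complex of the two partners at B3LYP-D3(BJ)/def2-SVP in the gas phase, with a 29.0 kcal/mol barrier in electronic energy above the complex of the two partners at ωB97M-V/def2-TZVP//B3LYP-D3(BJ)/def2-SVP in the gas phase right beside it. C3 and C7, C9 and C1 are the atoms to inspect at that point: at 57% of the stretch of the path in which the bonds change the electronic energy at B3LYP-D3(BJ)/def2-SVP in the gas phase is 27.9 kcal/mol above the complex of the two partners, with C3-C7 at 2.10 Å (bond order 0.42), C9-C1 at 2.11 Å (0.42).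

At 57% of that stretch the path is not yet at its end: the energy there lies 31.4 kcal/mol above the minimum at the product end of the path. The calculation finds a -3.5 kcal/mol reaction energy in electronic energy between the minima at the two ends of the path at B3LYP-D3(BJ)/def2-SVP in the gas phase.

Do C9-C1 and C3-C7 change as a pair, or one after the other? Along the path C9-C1 and C3-C7 change together. And does either of the two stand further along at the transition state? C9-C1 and C3-C7 are about equally far along at the transition state. How far have the bond changes come at that transition state? Judged by how far the bond changes have come at the transition state, 45% on average (under 40% early, over 60% late), the transition state is central; the per cent of the stretch says where it lies on the way, which is another measure. For steps of this kind the more reliable ωB97M-V/def2-TZVP puts the reaction energy about 6 kcal/mol lower than B3LYP-D3(BJ)/def2-SVP does, which would make it about -10 kcal/mol for this step.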